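`c1ccc([N-:9][N+:4]#[CH:5])cc1.C[CH:8]=[O:1]`

A phenyl ring sits on N9 and a methyl group sits on C8 in the reaction `c1ccc([N-:9][N+:4]#[CH:5])cc1.C[CH:8]=[O:1]>>C[C@@H:8]1[N:9](c2ccccc2)[N:4]=[CH:5][O:1]1`. The step drawn here, read from left to right, is a 1,3-dipolar cycloaddition of a nitrile imine to a carbonyl group.

What is each molecule? The left-hand one is the nitrile imine, built on a chain of three atoms: N9, N4 and C5. N9 carries the phenyl ring and a formal negative charge. N4 stands in the middle of the chain with a formal positive charge, joined to N9 by a single bond and to C5 by a triple bond. C5 carries one hydrogen. The right-hand molecule is acetaldehyde. Its carbonyl group is C8 double-bonded to O1, C8 carries the methyl group and one hydrogen, and O1 has no other neighbour.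

Which atoms of the two molecules become joined? The chain ends in C5 and N9, and the carbonyl group has the two atoms O1 and C8. As drawn, the carbon end of the chain goes to the oxygen, and the nitrogen end goes to the carbonyl carbon. Two bonds form: C5-O1 and N9-C8.

What becomes of the multiple bonds? C5-N4 drops to a double bond. O1-C8 drops to a single bond. The phenyl ring and the methyl group stay as drawn on both sides of the arrow, and no bond inside them changes.

What do the reacting atoms make at the transition state? There O1, C5, N4, N9 and C8 form a ring of five atoms.

What is new in the product? A closed ring links O1, C5, N4, N9 and C8. The phenyl ring stays on N9 and the hydrogen on C5, while C8 bears the methyl group and its hydrogen and is drawn as a stereocentre of one configuration. The formal charges on N9 and N4 are gone.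

In this class two molecules meet at the saddle point; level, geometries and harmonic frequencies: B3LYP-D3(BJ)/def2-SVP; ideal gases, 298.15 K, 1 atm each; barriers count from the separated molecules. A Gibbs free energy of activation adds to the electronic barrier the changes in zero-point energy, thermal enthalpy and, times minus the temperature, entropy. The barrier goes from 3.7 kcal/mol in electronic energy to 17.1 kcal/mol in free energy: by +13.4 kcal/mol. By itself the entropy term is +12.6 kcal/mol: two molecules that moved freely are one unit at the saddle point, and that motion is now vibration. 39 reactions counted for the class: a median correction of +13.7 kcal/mol, four in five between +12.8 kcal/mol and +14.8 kcal/mol; here it lies inside that range. Adding 13.7 kcal/mol to the electronic barrier of each of these reactions gave the one in free energy to within 1.1 kcal/mol in at least four cases in five: the margin to keep. For this reaction the sum is 17.4 kcal/mol, the computed barrier 17.1 kcal/mol: a gap of 0.3 kcal/mol, inside the margin.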